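The forecaster saw the structures, the bonds that change, the level, the medium and what was asked; it saw no number from the calculation. So start where it started, with the drawing. The reactant is `O=[C:3]1[CH2:6][CH:4]=[CH:5][C@H:8](c2ccccc2Cl)[O:7]1`, a six-membered ring. Going round it: C3 is the carbonyl carbon, C6 is a methylene, C4 and C5 share the ring double bond, and C8 bears the ortho-chlorophenyl group and the ring oxygen O7.

As drawn, from left to right, this step is a retro-hetero-Diels-Alder loss of carbon dioxide from a 3,6-dihydro-2-pyranone to a diene.

C6-C3 and C8-O7 break, and C3 and O7 leave with the carbonyl oxygen as carbon dioxide. O7-C3 rises to a double bond. C6-C4 rises to a double bond, as does C5-C8. C4-C5 drops to a single bond, and the open chain that remains is the diene `C=C/C=C/c1ccccc1Cl`.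

The forecaster reasoned that two strong sigma bonds would have to be largely broken before the new pi bonds and carbon dioxide fully formed. It guessed its barrier from that cost. The forecaster expected an energy change near neutral or mildly favourable. It concluded that the transition state should sit roughly midway along the path. The forecaster argued that the two breaking bonds should differ. It reasoned that C8-O7 should stretch furthest, since the aryl ring and the alkene at C5 could delocalize partial charge or radical character at C8. The plain bond C6-C3 should stay shorter at the saddle point. The forecaster guessed a length for each bond on these lines.

Now the energies. What follows is electronic energy at ωB97M-V/def2-TZVP on geometries from B3LYP-D3(BJ)/def2-SVP in the gas phase wherever nothing else is named, with each barrier counted from the reactant at its lowest located minimum. For the step as a whole the calculation has a reaction energy in electronic energy between the separate, relaxed molecules of the two sides at ωB97M-V/def2-TZVP//B3LYP-D3(BJ)/def2-SVP in the gas phase that comes to -0.3 kcal/mol. On the way there the molecule has to clear a 39.6 kcal/mol barrier in electronic energy above the reactant at its lowest located minimum at ωB97M-V/def2-TZVP//B3LYP-D3(BJ)/def2-SVP in the gas phase. The blind forecast of 36.0 kcal/mol for the barrier in electronic energy above the reactant at its lowest located minimum at ωB97M-V/def2-TZVP//B3LYP-D3(BJ)/def2-SVP in the gas phase came out 3.6 kcal/mol too low.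

Next, the saddle point itself, which has a single imaginary frequency of 436i cm-1. Take the breaking bonds one at a time. The optimised structures have C6-C3 measuring 1.52 Å at the reactant end of the path and C6-C3 measuring 1.73 Å at the transition state. The forecast of 2.12 Å for C6-C3 came out 0.39 Å too long. For the carbon-oxygen bond the same two points give C8-O7 measuring 1.43 Å at the reactant end of the path and C8-O7 measuring 2.22 Å at the transition state. The forecast of 2.30 Å for C8-O7 came out 0.08 Å too long, which counts as a hit.

Lengths alone leave the electronic side open, and bond orders come in here. Charges are IAO charges and bond orders are Wiberg bond orders in the IAO basis, at B3LYP-D3(BJ)/def2-SVP. The breaking bonds have a bond order of 0.66 for C6-C3 at the transition state and a bond order of 0.25 for C8-O7. Around the rest of the ring the calculation has a bond order of 1.25 for C6-C4, a bond order of 1.38 for C5-C8 and a bond order of 1.49 for C4-C5. The atoms bound for carbon dioxide have a bond order of 1.49 for O7-C3.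

Now the charges on that same pair of atoms. The oxygen has -0.33 e on O7 at the reactant end of the path and -0.46 e on O7 at the transition state. Its carbon partner has 0.51 e on C3 at the reactant end of the path and 0.53 e on C3 at the transition state.

What does the motion across the saddle point look like? Of the stretching of the two breaking bonds in the imaginary mode, C6-C3 makes up 63%. Along the path the bonds change in one stage, and along the path C8-O7 changes before C6-C3. The calculation assigns a synchronicity of 0.61 at the transition state.

Last, how far each breaking bond has come. C6-C3 has covered 32% of the way to its product bond order at the transition state. C8-O7 has covered 73% of the way to its product bond order. On average the two breaking bonds stand at 53% of their change in bond order. That leaves the position on the path: the blind forecast that the transition state would be central holds: the transition state is central.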